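Begin with me at the reactant end of the path, where you have two separate molecules and every bond stands as drawn on the left: `O=c1o[cH:3][cH:8][cH:2][cH:1]1.C[C:6]#[C:9]Br>>C[C:6]1=[C:9](Br)[C@H:3]2OC(=O)[C@@H:1]1[CH:2]=[CH:8]2`. The step drawn here, read from left to right, is a Diels-Alder reaction of a 2-pyrone with an alkyne.

Read the left side with me, atom by atom. The first molecule is a ring in which one oxygen stands among the carbons. C3 is the ring carbon bonded to that oxygen, and C1 is the ring carbon bonded to the carbonyl carbon. Between them run C8 and C2, giving the chain C3, C8, C2, C1. The alkyne is a short one: C6 carries the methyl group, C9 carries the bromine, and a triple bond joins the two.

Now look at the right side. Two bonds form, C1-C6 and C3-C9, and they tie the alkyne across the ring. C2-C8 rises to a double bond. C1-C2 and C8-C3 stand as single bonds on the right, and C6-C9 stands as a double bond, with the methyl group and the bromine still in place. The product is bicyclic: C1 and C3 are its bridgeheads, and three bridges of two atoms each link them, namely C2 and C8, C6 and C9, and the carbonyl carbon with the ring oxygen.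

You need two conventions for what comes next. What follows is electronic energy at B3LYP-D3(BJ)/def2-SVP in the gas phase wherever nothing else is named, with each barrier counted from the complex of the two partners. The bond orders are of Wiberg's kind, in the IAO basis and the charges are IAO charges.

Keep your eye on the pairs C1 and C6, and C3 and C9, where the new bonds are to appear: 1% into the stretch of the path in which the bonds change, the electronic energy at B3LYP-D3(BJ)/def2-SVP in the gas phase stands at 15.2 kcal/mol above the complex of the two partners; C1-C6 is 2.74 Å long (bond order 0.04), C3-C9 is 2.59 Å long (0.06).

Where does the transition state lie? The transition state lies at 37% of the stretch of the path in which the bonds change. How high is the barrier? The climb to that saddle point comes out as a 25.6 kcal/mol barrier in electronic energy above the complex of the two partners at B3LYP-D3(BJ)/def2-SVP in the gas phase. Beside it stands a 28.2 kcal/mol barrier in electronic energy above the complex of the two partners at ωB97M-V/def2-TZVP//B3LYP-D3(BJ)/def2-SVP in the gas phase. How far have the bond changes come there? Judged by how far the bond changes have come at the transition state, 32% on average (under 40% early, over 60% late), the transition state is early; the per cent of the stretch says where it lies on the way, which is another measure. The path has a single stage.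

Keep watching C1-C6 and C3-C9 on the other side of the saddle point: 48% into the stretch of the path in which the bonds change, the electronic energy at B3LYP-D3(BJ)/def2-SVP in the gas phase stands at 23.2 kcal/mol above the complex of the two partners; C1-C6 is 2.30 Å long (bond order 0.39), C3-C9 is 1.99 Å long (0.55).

The point at 48% of that stretch is not the path's end: its energy stands 57.8 kcal/mol above the minimum at the product end of the path. The step as drawn has a -34.6 kcal/mol reaction energy in electronic energy between the minima at the two ends of the path at B3LYP-D3(BJ)/def2-SVP in the gas phase.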